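`COc1ccccc1CC[S@H+:6][SiH2-:7]`

Start with what sits on the two reacting atoms. Sulfur S6 carries a formal positive charge and bears three things: the hydrogen H6, the silicon Si7, and a two-carbon chain that runs to a benzene ring with a methoxy group on the neighbouring ring carbon. Silicon Si7 carries a formal negative charge and bears two hydrogens besides its bond to S6. Here is the step as drawn: `COc1ccccc1CC[S@H+:6][SiH2-:7]>>COc1ccccc1CC[S:6][SiH3:7]`. What has to change? Si7-H6 forms and S6-H6 breaks. On the right-hand side, Si7 bears three hydrogens and neither atom carries a formal charge. As drawn, from left to right, this step is a shift of a hydrogen from sulfur to silicon in the Lewis adduct of a silylene with a single thiol molecule, the second half of the insertion into the S-H bond, computed in the gas phase.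

You have one saddle point here, with the minima on both sides, and they were optimised at B3LYP-D3(BJ)/def2-SVP. Every other level you meet today is a single point on those geometries. What does each level do to the barrier? How high does the barrier stand at each one? And what of the reaction energy? Keep those questions open while we fix the setting. The setting, unless another is named: electronic energy, B3LYP-D3(BJ)/def2-SVP, the gas phase, with a barrier measured from the reactant at its lowest located minimum.

Begin with the dispersion term. What does it do on this saddle point? At B3LYP-D3(BJ)/def2-SVP, in electronic energy, the D3(BJ) dispersion term raises the barrier, counted from the reactant at its lowest located minimum, by 2.1 kcal/mol. Now step across to M06-2X/6-31G(d): what happens to the barrier there? Set against B3LYP-D3(BJ)/def2-SVP, M06-2X/6-31G(d)//B3LYP-D3(BJ)/def2-SVP raises the barrier, counted from the reactant at its lowest located minimum, by 3.7 kcal/mol; both barriers are in electronic energy in the gas phase. And at PBE0-D3(BJ)/def2-SVP? Set against B3LYP-D3(BJ)/def2-SVP, PBE0-D3(BJ)/def2-SVP//B3LYP-D3(BJ)/def2-SVP moves the barrier, counted from the reactant at its lowest located minimum, by 0.2 kcal/mol: the two values count as about the same; both barriers are in electronic energy in the gas phase. Then take ωB97X-D/6-311+G(d,p). Set against B3LYP-D3(BJ)/def2-SVP, ωB97X-D/6-311+G(d,p)//B3LYP-D3(BJ)/def2-SVP raises the barrier, counted from the reactant at its lowest located minimum, by 1.8 kcal/mol; both barriers are in electronic energy in the gas phase.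

You have the shifts, so how high is the barrier itself? The barrier in electronic energy above the reactant at its lowest located minimum in the gas phase, always with the saddle point and the minima on both sides as optimised at B3LYP-D3(BJ)/def2-SVP, comes to 19.0 kcal/mol at B3LYP-D3(BJ)/def2-SVP, 16.9 kcal/mol at B3LYP/def2-SVP, 20.0 kcal/mol at B3LYP-D3(BJ)/def2-TZVP, 22.7 kcal/mol at M06-2X/6-31G(d), 18.8 kcal/mol at PBE0-D3(BJ)/def2-SVP and 20.8 kcal/mol at ωB97X-D/6-311+G(d,p).

Now the reaction energy, from `COc1ccccc1CC[SH+][SiH2-]` to `COc1ccccc1CCS[SiH3]`. Begin at the level of the geometries, which gives a reaction energy that comes to -40.4 kcal/mol between the reactant and the product, each at its lowest located minimum, in electronic energy at B3LYP-D3(BJ)/def2-SVP in the gas phase. Take the dispersion term away and you have a reaction energy that comes to -42.4 kcal/mol between the reactant and the product, each at its lowest located minimum, in electronic energy at B3LYP/def2-SVP//B3LYP-D3(BJ)/def2-SVP in the gas phase. Next comes a reaction energy that comes to -41.1 kcal/mol between the reactant and the product, each at its lowest located minimum, in electronic energy at B3LYP-D3(BJ)/def2-TZVP//B3LYP-D3(BJ)/def2-SVP in the gas phase. The same pair of structures then shows a reaction energy that comes to -43.5 kcal/mol between the reactant and the product, each at its lowest located minimum, in electronic energy at M06-2X/6-31G(d)//B3LYP-D3(BJ)/def2-SVP in the gas phase. After that stands a reaction energy that comes to -41.1 kcal/mol between the reactant and the product, each at its lowest located minimum, in electronic energy at PBE0-D3(BJ)/def2-SVP//B3LYP-D3(BJ)/def2-SVP in the gas phase. The last of the six entries is a reaction energy that comes to -43.2 kcal/mol between the reactant and the product, each at its lowest located minimum, in electronic energy at ωB97X-D/6-311+G(d,p)//B3LYP-D3(BJ)/def2-SVP in the gas phase.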